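Student: If a paper quotes a barrier for this rearrangement, how far does the number move when the level of theory changes?

Tutor: Let us begin with the structures as drawn. The reactant is `C/[C:8](=C(/[O-])O)[N+:6]([C:3](N)=O)=[CH2:4]`. Its nitrogen N6 carries a formal positive charge and holds three carbon neighbours. One is the methylene carbon C4, drawn with a double bond to N6. The next is C3, the carbonyl carbon of a primary amide group. The remaining one is C8, which bears a methyl group and is drawn with a double bond to a carbon that carries a hydroxyl group and a negatively charged oxygen. The product is `C/[C:8](C(=O)O)=[N:6]\[CH2:4][C:3](N)=O`. There the amide carbon sits on the methylene carbon, the nitrogen has two carbon neighbours and no formal charge, and the carbon next to C8 has become a carboxylic acid group.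

Reading one drawing against the other gives the list of changes. C4-C3 forms. C3-N6 breaks. C4-N6 drops to a single bond, and C8-N6 rises to a double bond; the bond from C8 to the carbon that carries the two oxygens drops to a single bond, and that carbon's bond to the negatively charged oxygen rises to a double bond. The amide group therefore moves from N6 to the neighbouring carbon C4, and at the saddle point the reacting atoms C3, C4 and N6 form a ring of three atoms.

The saddle point and the minima on both sides of it were optimised at B3LYP-D3(BJ)/def2-SVP in the gas phase; every other level is a single point on those geometries. One convention is needed here: unless something else is named, an energy here is an electronic energy at B3LYP-D3(BJ)/def2-SVP in the gas phase, and a barrier is counted from the minimum at the reactant end of the path.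

How high is the climb at the level of the geometries? The calculation gives a barrier in electronic energy above the minimum at the reactant end of the path at B3LYP-D3(BJ)/def2-SVP in the gas phase that comes to 35.5 kcal/mol. What does the dispersion term contribute? Here at B3LYP-D3(BJ)/def2-SVP, in electronic energy, the D3(BJ) dispersion term raises the barrier, counted from the minimum at the reactant end of the path, by 1.1 kcal/mol. With that term left out, the calculation gives a barrier in electronic energy above the minimum at the reactant end of the path at B3LYP/def2-SVP//B3LYP-D3(BJ)/def2-SVP in the gas phase that comes to 34.4 kcal/mol.

What happens on passing to the next level by name? The calculation gives a barrier in electronic energy above the minimum at the reactant end of the path at M06-2X/def2-TZVP//B3LYP-D3(BJ)/def2-SVP in the gas phase that comes to 35.1 kcal/mol, and going from B3LYP-D3(BJ)/def2-SVP to M06-2X/def2-TZVP//B3LYP-D3(BJ)/def2-SVP, in electronic energy in the gas phase, moves the barrier, counted from the minimum at the reactant end of the path, by 0.3 kcal/mol, which counts as about the same. And for the remaining level? There the calculation gives a barrier in electronic energy above the minimum at the reactant end of the path at ωB97M-V/def2-TZVP//B3LYP-D3(BJ)/def2-SVP in the gas phase that comes to 34.4 kcal/mol, and going from B3LYP-D3(BJ)/def2-SVP to ωB97M-V/def2-TZVP//B3LYP-D3(BJ)/def2-SVP, in electronic energy in the gas phase, lowers the barrier, counted from the minimum at the reactant end of the path, by 1.1 kcal/mol.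

Where does the product end lie? At the level of the geometries the calculation gives a reaction energy in electronic energy between the minima at the two ends of the path at B3LYP-D3(BJ)/def2-SVP in the gas phase that comes to -20.6 kcal/mol. The dispersion-free single points yield a reaction energy in electronic energy between the minima at the two ends of the path at B3LYP/def2-SVP//B3LYP-D3(BJ)/def2-SVP in the gas phase that comes to -22.7 kcal/mol. Next comes a reaction energy in electronic energy between the minima at the two ends of the path at M06-2X/def2-TZVP//B3LYP-D3(BJ)/def2-SVP in the gas phase that comes to -24.0 kcal/mol. The series closes with a reaction energy in electronic energy between the minima at the two ends of the path at ωB97M-V/def2-TZVP//B3LYP-D3(BJ)/def2-SVP in the gas phase that comes to -27.0 kcal/mol.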